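`C[C:8](=[S:9])[O:3][c:7]1ccccc1C1CCC1>>C[C:8]([S:9][c:7]1ccccc1C1CCC1)=[O:3]`

`C[C:8](=[S:9])[O:3][c:7]1ccccc1Oc1ccccc1>>C[C:8]([S:9][c:7]1ccccc1Oc1ccccc1)=[O:3]`

The pair shown is made of two reactions of a single class: each time, from left to right as drawn, a 1,3 shift of an aryl group from oxygen to sulfur in O-aryl thiono compounds.

The cyclobutyl member and the phenoxy member share one reacting unit of four labelled atoms: C7, a carbon of a benzene ring, and the chain O3, C8 and S9, with a methyl group on C8. On the left-hand side of each reaction stands a thiono compound: O3 joins C7 to C8, and C8 carries S9 as a doubly bonded terminal atom. On the right-hand side stands its isomer: S9 joins C7 to C8, and O3 is the doubly bonded terminal atom on C8. The right-hand side has the C7-S9 bond, which the left-hand side lacks, and the C7-O3 bond is gone. Between the same two sides, O3-C8 rises to a double bond and C8-S9 drops to a single bond. The one group that differs carries no labelled atom and stands on the ring carbon next to C7, on both sides of each reaction. In the cyclobutyl member it is a saturated ring of four carbon atoms, bound through one of them to that ring carbon. In the phenoxy member it is an oxygen atom bound to that ring carbon and carrying a second benzene ring.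

The reaction energies compared are electronic ones, from the single level B3LYP-D3(BJ)/def2-SVP; the structures of reactants and products were optimised once, in the gas phase, and both media use them; which member has the lower, that is the more negative, reaction energy is said only for differences above 1.0 kcal/mol; both reaction energies are defined alike: the difference between the reactant and the product, each at its lowest located minimum, with the left-hand side subtracted.

The cyclobutyl member's reaction energy in the gas phase amounts to -10.1 kcal/mol, the phenoxy member's to -11.9 kcal/mol: a difference of 1.8 kcal/mol, and the phenoxy member lies lower.

In a conductor-like polarizable continuum model of toluene the cyclobutyl member shows a reaction energy of -10.5 kcal/mol, the phenoxy member one of -12.2 kcal/mol; the difference comes to 1.7 kcal/mol, and the lower value belongs to the phenoxy member.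

Run the phenoxy member's reaction forwards and the cyclobutyl member's backwards, on paper: the energy of that exchange is the phenoxy member's reaction energy less the cyclobutyl member's.

Between the gas phase and the conductor-like model of toluene the shifts in reaction energy are -0.4 kcal/mol for the cyclobutyl member, -0.3 kcal/mol for the phenoxy member; the difference was -1.8 kcal/mol and becomes -1.7 kcal/mol: a change of 0.1 kcal/mol.

In this class, where 160 pairs of 145 reactions are counted, by size, reaction energies shift by 0.3 kcal/mol in the median and differences change by 0.1 kcal/mol; eight in ten differences change by no more than 0.3 kcal/mol; for the 60 pairs that can be ranked in the gas phase, the ranking in the conductor-like model of toluene is the same in 53, reversed in none and too close to call in 7; this pair was itself counted for the class.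

Given a further pair from this class, carry the difference in the gas phase over unchanged; eight times out of ten the difference in the conductor-like model of toluene lies within 0.3 kcal/mol of that; of the 60 ranked pairs the ranking survives in 53; for a single reaction energy the median shift is 0.3 kcal/mol: at least twice a difference's 0.1 kcal/mol; the counts compare one setting with the other and give no verdict on the continuum model.

The rule, applied to this pair, misses by 0.1 kcal/mol, within the 0.3 kcal/mol allowed; the phenoxy member stays the lower member, in the gas phase and in the conductor-like model of toluene.

How often such an estimate holds was counted on some computed cases of the class; for further cases it may hold less often.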